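Bonds to make in `C[C:1]([CH:2]=[CH2:3])=[CH2:9].N#Cc1cccc([CH:4]=[O:7])c1>>C[C:1]1=[CH:2][CH2:3][C@H:4](c2cccc(C#N)c2)[O:7][CH2:9]1`: C3-C4 and C9-O7. I write those two down and then walk round the rest of the skeleton. C4-O7 drops to a single bond. C3-C2 drops to a single bond. C1-C9 drops to a single bond. C2-C1 rises to a double bond. C1, C2, C3, C4, O7 and C9 end up in one ring of six atoms. That is the whole reaction as drawn.

Now the change. The methyl member starts from `C[C:1]([CH:2]=[CH2:3])=[CH2:9]`. The formyl member starts from `O=C[C:1]([CH:2]=[CH2:3])=[CH2:9]`. The aldehyde is the same in both: `N#Cc1cccc(C=O)c1`. The group that varies stands on C1. I check what C1 does. It takes no new bond of its own. Its neighbour C9 takes one. Its neighbour C2 takes none. So the group sits next to an atom that gains a bond.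

I write down my questions. What does the swap do to the barrier? Which of the two new bonds responds, if either? What happens to the charges on C9 and O7? Where does the step end? I leave each one open until I reach it.

The barrier comes first, and I fix the convention for it: unless the sentence names something else, read every energy as electronic energy at ωB97M-V/def2-TZVP on geometries from B3LYP-D3(BJ)/def2-SVP in the gas phase and every barrier as measured from the separated molecules. For this pair, going from the methyl member to the formyl member lowers the barrier in electronic energy above the separated molecules at ωB97M-V/def2-TZVP//B3LYP-D3(BJ)/def2-SVP in the gas phase by 4.5 kcal/mol, from 25.2 kcal/mol to 20.7 kcal/mol.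

Now I put the two transition states side by side. One definition before I go on: the bond orders are of Wiberg's kind, in the IAO basis and the charges are IAO charges, at B3LYP-D3(BJ)/def2-SVP. The group stands next to C9. The bond I ask about now is C9-O7. How far has it come? The share of its change in bond order that C9-O7 has made at the transition state of the methyl member, 40%, is smaller than that at the transition state of the formyl member, 48%.

I stay with the same two atoms. What charge does C9 carry? The charge on C9 at the transition state of the methyl member, -0.13 e, is more negative than that at the transition state of the formyl member, -0.10 e. And O7? The charge on O7 at the transition state of the methyl member, -0.44 e, is more negative than that at the transition state of the formyl member, -0.41 e.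

Now I go to the opposite end of the forming ring and take C3-C4. The two members are about the same in the share of its change in bond order that C3-C4 has made, the charge on C3 and the charge on C4, all at the transition state. I note that as a finding and move on.

Where does the saddle point stand on the path? The transition state is central in both members.

Where does the step end? The reaction energy in electronic energy between the separate, relaxed molecules of the two sides at ωB97M-V/def2-TZVP//B3LYP-D3(BJ)/def2-SVP in the gas phase for the methyl member, -26.3 kcal/mol, is higher than that for the formyl member, -29.1 kcal/mol.

One look remains, at the same pair of barriers from the geometry calculation itself. The barrier in electronic energy above the separated molecules at B3LYP-D3(BJ)/def2-SVP in the gas phase for the formyl member, 15.4 kcal/mol, is lower than that for the methyl member, 19.3 kcal/mol.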